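`C[N-:2][N+:6]#[C:4]C(F)(F)F.N#CC[N:9]=[CH2:1]`

Five atoms make up the ring in which the bonds change: N2, N6 and C4 belong to the nitrile imine `C[N-][N+]#CC(F)(F)F`, and N9 and C1 belong to the imine `C=NCC#N`. The step as drawn is `C[N-:2][N+:6]#[C:4]C(F)(F)F.N#CC[N:9]=[CH2:1]>>C[N:2]1[N:6]=[C:4](C(F)(F)F)[N:9](CC#N)[CH2:1]1`. As drawn, from left to right, this step is a 1,3-dipolar cycloaddition of a nitrile imine to an imine. In the nitrile imine, N2 carries a methyl group and the formal negative charge, N6 carries the formal positive charge, and C4 carries the trifluoromethyl group. N6 is tied to C4 by a triple bond as drawn. In the imine, N9 and C1 are joined by a double bond; C1 is a methylene end, and N9 carries a methylene group that bears the cyano group. Two bonds form, C4-N9 and N2-C1, and each joins an end of the nitrile imine to an end of the imine, so a five-membered ring closes in `C[N:2]1[CH2:1][N:9](CC#N)[C:4](C(F)(F)F)=[N:6]1`. C4-N6, triple in the nitrile imine, is double in the drawn product, and N9-C1 drops to a single bond. The formal charges are gone from the drawn product, where N2 and N6 stay joined by a single bond.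

The drawing leaves two matters open: the place of the transition state, and the order in which C4-N9 and N2-C1 change. For the path, the level is B3LYP-D3(BJ)/def2-SVP in the gas phase and the energies are given in electronic energy, unless something else is named; a barrier is counted from the complex of the two partners. Likewise, the charges are IAO charges and the bond orders are of Wiberg's kind, in the IAO basis.

The atom pairs to watch are C4 with N9 and N2 with C1. At 1% of the stretch of the path in which the bonds change the electronic energy at B3LYP-D3(BJ)/def2-SVP in the gas phase is 7.6 kcal/mol above the complex of the two partners, with C4-N9 at 2.62 Å (bond order 0.06), N2-C1 at 2.65 Å (0.06). Where does the transition state lie? The transition state comes at 28% of the stretch of the path in which the bonds change. How high is it? Its climb comes out as a barrier in electronic energy above the complex of the two partners at B3LYP-D3(BJ)/def2-SVP in the gas phase that comes to 11.3 kcal/mol. Beside it stands a barrier in electronic energy above the complex of the two partners at ωB97M-V/def2-TZVP//B3LYP-D3(BJ)/def2-SVP in the gas phase that comes to 13.3 kcal/mol. How far have the two forming bonds come at this saddle point? The two forming bonds have made 20% of their change in bond order at the transition state, on average: by that measure (under 40% early, over 60% late) it is early; where it lies on the way, in per cent of the stretch, is another measure.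

Do C4-N9 and N2-C1 change together or one after the other? Along the path C4-N9 changes before N2-C1. In the calculation, C4-N9 reaches half of its change at 42% of the stretch of the path in which the bonds change, and N2-C1 reaches half of its change at 66% of that stretch. Along the path the bonds change in one stage.

C4 and N9, then N2 and C1, are the atoms to look at once more. At 99% of the stretch of the path in which the bonds change the electronic energy at B3LYP-D3(BJ)/def2-SVP in the gas phase is 41.5 kcal/mol below the complex of the two partners, with C4-N9 at 1.44 Å (bond order 1.01), N2-C1 at 1.52 Å (0.94). At 99% of that stretch the path is not yet at its end: the energy there lies 11.1 kcal/mol above the minimum at the product end of the path. The step has a reaction energy in electronic energy between the minima at the two ends of the path at B3LYP-D3(BJ)/def2-SVP in the gas phase that comes to -52.6 kcal/mol.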